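`Cl[C:1]#[N+:4][O-:5].CC(=O)O[CH:8]=[C:7](C)C>>CC(=O)O[C@H:8]1[O:5][N:4]=[C:1](Cl)[C:7]1(C)C`

`Cl[C:1]#[N+:4][O-:5].C[C:7](C)=[CH:8]C=O>>C[C:7]1(C)[C:1](Cl)=[N:4][O:5][C@H:8]1C=O`

The two reactions shown share their class: either one, taken from left to right as drawn, is a 1,3-dipolar cycloaddition of a nitrile oxide to an alkene.

One group separates these two reactions: the acetoxy member has an acetoxy group on C8, joined through its single-bonded oxygen, and the formyl member has a formyl group on C8, joined through its carbon. On the left-hand side of each stand two molecules. One is the same in both members: a nitrile oxide with chlorine on C1, in the chain C1, N4, O5, with a formal plus charge on N4 and a formal minus charge on O5. The other is an alkene, with two methyl groups on C7 and, on C8, one hydrogen and the changed group. On the right-hand side of each stands one molecule, a five-membered ring of C1, N4, O5, C8 and C7, with no formal charges. Two bonds are new there, in both members: C1-C7 and O5-C8. C1-N4, a triple bond on the left, is a double bond on the right, and C7-C8 drops to a single bond. The changed group sits directly on C8, an atom whose bonds change: on the left-hand side C8 is an alkene carbon, and on the right-hand side it is the ring carbon bonded to O5.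

Either member's reaction energy is a difference between the separate, relaxed molecules of the two sides: right-hand side less left-hand side; which member has the lower, that is the more negative, reaction energy is said only for differences above 1.0 kcal/mol; the four numbers rest on the structures optimised at B3LYP-D3(BJ)/def2-SVP; neither the kind of energy nor the medium changes: each number is an electronic reaction energy in the gas phase.

The acetoxy member has a reaction energy of -56.1 kcal/mol at B3LYP-D3(BJ)/def2-SVP, the formyl member one of -46.4 kcal/mol: the acetoxy member is lower in reaction energy by 9.7 kcal/mol.

The reaction energies at ωB97M-V/def2-TZVP are -64.8 kcal/mol (the acetoxy member) and -56.4 kcal/mol (the formyl member), so that the acetoxy member lies 8.4 kcal/mol lower.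

The formyl member's reaction energy less the acetoxy member's equals the energy of an exchange on paper, in which the formyl member's reaction runs forwards and the acetoxy member's backwards.

Putting ωB97M-V/def2-TZVP in place of B3LYP-D3(BJ)/def2-SVP shifts the acetoxy member's reaction energy by -8.7 kcal/mol and the formyl member's by -10.0 kcal/mol; with its sign, the difference is +9.7 kcal/mol before and +8.4 kcal/mol after the change, 1.3 kcal/mol apart.

The count for this class covers 865 pairs built from 961 reactions: a reaction energy shifts by 7.1 kcal/mol in the median, a difference by 0.5 kcal/mol (sizes only); eight in ten differences change by 1.1 kcal/mol at most; of 624 pairs with a lower member at B3LYP-D3(BJ)/def2-SVP, that member is still the lower at ωB97M-V/def2-TZVP in 542, the other one in none, and the call is too close in 82; that count includes this pair.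

Given a further pair from this class, the difference at ωB97M-V/def2-TZVP can be put equal to the one at B3LYP-D3(BJ)/def2-SVP, a rule that is off by 1.1 kcal/mol or less eight times out of ten; the lower member stays the lower in 542 of 624 pairs that can be ranked; for a single reaction energy the median shift is 7.1 kcal/mol, two times the difference's 0.5 kcal/mol or more; agreement between the two settings is counted; the accuracy of either level is a separate matter.

Held against that rule, this pair's difference changes by 1.3 kcal/mol, outside the rule's 1.1 kcal/mol; and the acetoxy member keeps the lower reaction energy from B3LYP-D3(BJ)/def2-SVP to ωB97M-V/def2-TZVP.

How often such an estimate holds was counted on some computed cases of the class; for further cases it may hold less often.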